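Take the step as drawn: `O=c1c2c(c3c([c:5]c(OC[CH:7]=[CH2:1])c(OC)c3)n2C)c(c2-c3cc(OC)c(O)cc3OCn12)-c1ccc(O)c(c1)OC>>n12COc3c(-c2c(c2c4c(n(c2c1=O)C)[c:5]1c(c(c4)OC)OC[C@@H:7]1[CH2:1])-c1cc(c(cc1)O)OC)cc(OC)c(O)c3`. What sits around the reacting atoms? In the reactant, C5 is a ring carbon with neither hydrogen nor substituent: it is the radical centre. One neighbour of C5 carries the allyloxy oxygen, and the other carries the methylated nitrogen of the fused five-membered ring. Next to the allyloxy carbon, on its far side from C5, you find a methoxy group. Now the alkene: C7 is its inner carbon, bonded to the methylene next to oxygen, and C1 is its terminal methylene.

What has to change? C7-C5 forms, and C1-C7 becomes single. Nothing breaks. In the product, C1 is a methylene carbon carrying the radical, attached to C7.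

As drawn, the step is a closure of a five-membered ring by an aryl radical on an allyl group.

So how close are the two carbons at the saddle point, and what has happened to the alkene there? Start with the reactant, which has C1-C7 of length 1.32 Å at the reactant end. The transition state shows C7-C5 of length 2.32 Å at the saddle and a C1-C7 distance of 1.34 Å in the transition state. For comparison, the product has C7-C5 measuring 1.53 Å at the end of the path and a C1-C7 distance of 1.49 Å at the path's product end.

How large is the barrier, and where does the step finish? Now to the energies, with the setting: gas-phase free energy (298 K and 1 atm, Grimme's treatment of low modes), with barriers counted from the starting minimum. Behind the energies and coordinates stands the neural network potential OrbMol v2. This ring closure faces a 2.2 kcal/mol barrier. For the step as a whole, the computation returns a -31.3 kcal/mol reaction energy from the first minimum to the last. The path was followed from one starting conformer. The potential mimics ωB97M-V with def2-TZVPD.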